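Study notes on one step. What the forecaster could see: the structures, which bonds change, the level and the medium. What it could not see: any number from the calculation.

The step as drawn: `FC(F)(F)/[CH:4]=[CH:3]/[CH:2]=[CH:8]/CCC/[CH:9]=[CH:1]/Cl>>FC(F)(F)[C@@H:4]1[CH:3]=[CH:2][C@@H:8]2CCC[C@@H:9]2[C@H:1]1Cl`. The step drawn here, read from left to right, is an intramolecular Diels-Alder reaction.

Structures first. In the chain C4, C3, C2, C8, the double bonds are C4-C3 and C2-C8, with C3-C2 single between them. A trifluoromethyl group stands on C4. The other double bond, C1-C9, carries a chlorine on C1. Three methylene carbons link C8 to C9. Two bonds form, C4-C1 and C8-C9. In the drawing, C4-C3, C2-C8 and C1-C9 each drop to a single bond, and C3-C2 rises to a double bond. The product has a six-membered ring fused to a five-membered ring.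

The forecaster reasoned that the short tether would hold C8 and C9 close from the start, so it expected C8-C9 to be the more advanced of the two new bonds. The forecaster argued that the trifluoromethyl group on C4 and the chlorine on C1 would both slow the reaction and leave C4-C1 long. It thought the chlorine would be a poor partner for a diene that it judged electron-poor already. The forecaster judged the pair weakly activated and electronically mismatched, and it reasoned from there to a figure for the barrier. It guessed one distance for each new bond. The forecaster concluded that the transition state would be central, roughly midway between reactant and product.

Now the calculation, with the height of the climb up front. Convention for these notes: unless something else is named, barriers are counted from the minimum at the reactant end of the path and given in free energy (harmonic, 1 M), in the gas phase, at ωB97M-V/def2-TZVP//B3LYP-D3(BJ)/def2-SVP. The step comes out at a barrier of 32.3 kcal/mol in free energy (harmonic, 1 M) above the minimum at the reactant end of the path at ωB97M-V/def2-TZVP//B3LYP-D3(BJ)/def2-SVP in the gas phase. The blind forecast of 28.0 kcal/mol for the barrier in free energy (harmonic, 1 M) above the minimum at the reactant end of the path at ωB97M-V/def2-TZVP//B3LYP-D3(BJ)/def2-SVP in the gas phase came out 4.3 kcal/mol too low. For the whole step, the calculation has a reaction energy of -33.2 kcal/mol in free energy (harmonic, 1 M) between the minima at the two ends of the path at ωB97M-V/def2-TZVP//B3LYP-D3(BJ)/def2-SVP in the gas phase.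

Next, the saddle point itself. It has a single imaginary frequency of 506i cm-1, and the path has a single stage. Its shape is cis: the two rings meet at C8-C9, and the two atoms on its carbons that lie in neither ring are on the same side of that bond.

Distances now, starting with the bond that closes the ring through the tether. The optimised structure has C8-C9 measuring 2.20 Å at the transition state. The forecast of 2.15 Å for C8-C9 came out 0.05 Å too short, which counts as a hit. In the product, this bond ends with C8-C9 measuring 1.55 Å at the product end of the path.

The other new bond joins the carbon bearing the trifluoromethyl group to the carbon bearing the chlorine. Here the optimised structure has C4-C1 measuring 2.28 Å at the transition state. The forecast of 2.45 Å for C4-C1 came out 0.17 Å too long. Its final value is C4-C1 measuring 1.53 Å at the product end of the path.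

Then the bond orders, with the terms fixed once: by bond order is meant the Wiberg bond order in the IAO basis, by charge the IAO charge, at B3LYP-D3(BJ)/def2-SVP. The new bonds stand at a C4-C1 bond order of 0.35 at the transition state and a C8-C9 bond order of 0.37. Along the old diene chain, the saddle point has a C3-C2 bond order of 1.41, a C4-C3 bond order of 1.46 and a C2-C8 bond order of 1.44. On the chlorine side there is a C1-C9 bond order of 1.48.

How far have the new bonds come? C4-C1 stands at 35% of its change in bond order, and C8-C9 stands at 38% of its change in bond order. The two forming bonds have made 37% of their change in bond order on average. At the transition state, C8-C9 and C4-C1 are about equally far along, with a synchronicity of 0.96 at the transition state. C4-C1 makes up 52% of the stretching of the two forming bonds in the imaginary mode, and C8-C9 makes up 48% of the stretching of the two forming bonds in the imaginary mode.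

That leaves the place of the saddle point along the path. The blind forecast that the transition state would be central does not hold: the saddle point is early.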